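`O=[N+]([O-])c1ccc([C:8]2=[CH:9][C@@:11]3(Cl)[C:5](=O)[O:2][C@@H:10]2[CH:1]=[CH:7]3)cc1`

C11-C5 and C10-O2 are the two bonds that have to break in `O=[N+]([O-])c1ccc([C:8]2=[CH:9][C@@:11]3(Cl)[C:5](=O)[O:2][C@@H:10]2[CH:1]=[CH:7]3)cc1>>O=[C:5]=[O:2].O=[N+]([O-])c1ccc(-[c:8]2[cH:10][cH:1][cH:7][c:11](Cl)[cH:9]2)cc1`. As drawn, from left to right, this step is a retro-Diels-Alder loss of carbon dioxide from the bicyclic adduct of a 2-pyrone and an alkyne. What about bonds to be made? You will find no pair of atoms here that is joined in the product and apart in the reactant. Now look at the reactant. It is bicyclic, with C11 and C10 as its bridgeheads, and three two-atom bridges run between them: C9 and C8, joined by a drawn double bond; C7 and C1, also joined by a drawn double bond; and C5 and O2, the lactone bridge, in which C5 is the carbonyl carbon. Each pair of bridges makes a six-membered ring. What sits on the reacting atoms? C11 carries chlorine, C10 carries a hydrogen, and C8 carries a phenyl ring that bears a nitro group at its para position. C9, C7 and C1 carry one hydrogen each. And what is new in the products? The lactone bridge leaves as carbon dioxide, and O2-C5 rises to a double bond. The six carbons left behind make a benzene ring, in which C11-C7, C11-C9, C1-C10 and C10-C8 gain double-bond character. In that ring the chlorine on C11 and the aryl group on C8 stand meta to each other, with C9 between them. Gas phase, electronic energies, barriers from the reactant at its lowest located minimum; the geometries come from B3LYP-D3(BJ)/def2-SVP. This step's barrier reads 19.3 kcal/mol at M06-2X/def2-TZVP and 19.4 kcal/mol at ωB97M-V/def2-TZVP, a move by +0.1 kcal/mol. Eight of ten of the 357 steps of its class computed alike show a move between -0.7 kcal/mol and -0.1 kcal/mol, with a median of -0.4 kcal/mol: this step lies over the upper end of that span. The barrier at ωB97M-V/def2-TZVP of a next step computed alike is estimated by its barrier at M06-2X/def2-TZVP with the class's median added, give or take 0.3 kcal/mol: in the class itself that held for eight of ten or more of the steps. If nothing is added, this step's barrier at M06-2X/def2-TZVP is 0.1 kcal/mol off the one at ωB97M-V/def2-TZVP; once the median is added the distance is 0.5 kcal/mol (the sum: 18.9 kcal/mol): outside the allowance; on this step the median added makes the miss larger, not smaller. The 357 steps counted include this step.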